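How high is the barrier of this step, and on what does its number depend? To reach the product of `[CH2:9]=[S+:4][O-:7].C[C:2](C)=[CH:5]c1cccnc1>>C[C:2]1(C)[O:7][S:4][CH2:9][C@@H:5]1c1cccnc1`, the bonds C9-C5 and O7-C2 have to form, C9-S4 drops to a single bond and C5-C2 drops to a single bond. The step drawn here, read from left to right, is a 1,3-dipolar cycloaddition of a sulfine (a thiocarbonyl oxide) to an alkene. The new ring of the product holds five atoms: C2, O7, S4, C9 and C5. The saddle point of this step is exo, and its reacting atoms form a ring of five atoms. One saddle point connects these structures, yet "the barrier" can be quoted as several numbers. Which kind of energy is meant? From which starting point is the count taken? How far apart do the resulting numbers lie?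

Throughout, energies are given in electronic energy at ωB97M-V/def2-TZVP//B3LYP-D3(BJ)/def2-SVP in the gas phase, unless something else is named, and a barrier is counted from the separated molecules. The calculation gives the saddle point a barrier of 18.2 kcal/mol in electronic energy above the separated molecules at ωB97M-V/def2-TZVP//B3LYP-D3(BJ)/def2-SVP in the gas phase. Zero-point energy is the vibrational energy that a molecule retains even in its lowest quantum state. With this term in place, the step has a barrier of 19.6 kcal/mol in electronic energy with zero-point energy above the separated molecules at ωB97M-V/def2-TZVP//B3LYP-D3(BJ)/def2-SVP in the gas phase. Enthalpy is the next kind, and here the step has a barrier of 19.0 kcal/mol in enthalpy above the separated molecules at ωB97M-V/def2-TZVP//B3LYP-D3(BJ)/def2-SVP in the gas phase. Harmonic free energy comes next, with a barrier of 32.5 kcal/mol in free energy (harmonic, 1 atm) above the separated molecules at ωB97M-V/def2-TZVP//B3LYP-D3(BJ)/def2-SVP in the gas phase. The low modes are then treated after Grimme, which gives a barrier of 32.9 kcal/mol in free energy (low modes after Grimme, 1 atm) above the separated molecules at ωB97M-V/def2-TZVP//B3LYP-D3(BJ)/def2-SVP in the gas phase. The standard state is the remaining term, and the harmonic treatment then gives a barrier of 30.6 kcal/mol in free energy (harmonic, 1 M) above the separated molecules at ωB97M-V/def2-TZVP//B3LYP-D3(BJ)/def2-SVP in the gas phase. With the low modes after Grimme, that standard state gives a barrier of 31.0 kcal/mol in free energy (low modes after Grimme, 1 M) above the separated molecules at ωB97M-V/def2-TZVP//B3LYP-D3(BJ)/def2-SVP in the gas phase.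

What does the saddle point cost from the second starting point? The electronic energy gives a barrier of 24.8 kcal/mol in electronic energy above the complex of the two partners at ωB97M-V/def2-TZVP//B3LYP-D3(BJ)/def2-SVP in the gas phase. The harmonic free energy gives a barrier of 27.5 kcal/mol in free energy (harmonic, 1 atm) above the complex of the two partners at ωB97M-V/def2-TZVP//B3LYP-D3(BJ)/def2-SVP in the gas phase. The Grimme treatment of the low modes gives a barrier of 26.7 kcal/mol in free energy (low modes after Grimme, 1 atm) above the complex of the two partners at ωB97M-V/def2-TZVP//B3LYP-D3(BJ)/def2-SVP in the gas phase.

Where does the step lead? The path ends with a reaction energy in electronic energy between the minima at the two ends of the path at B3LYP-D3(BJ)/def2-SVP in the gas phase that comes to -35.6 kcal/mol. The step has a reaction energy in electronic energy between the minima at the two ends of the path at ωB97M-V/def2-TZVP//B3LYP-D3(BJ)/def2-SVP in the gas phase that comes to -31.8 kcal/mol.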